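`[CH3:8][OH:4].C[C:1](C)=[N:7]CC#N`

Two methyl groups sit on C1 and a cyanomethyl group sits on N7 in the reaction as drawn: `[CH3:8][OH:4].C[C:1](C)=[N:7]CC#N>>[CH2:8]=[O:4].C[CH:1](C)[NH:7]CC#N`. The left-hand molecule is methanol: C8 bears O4 and three hydrogens, with H8 among those three, and O4 bears H4. The other molecule is an imine, with C1 and N7 joined by a double bond; the methylene of the cyanomethyl group stands between N7 and the cyano group. Neither C1 nor N7 bears a hydrogen as drawn. Two hydrogens cross from the alcohol to the imine. H8 moves from carbon to carbon: the H8-C8 bond breaks and the H8-C1 bond forms. In the same step H4 moves from oxygen to nitrogen: the O4-H4 bond breaks and the H4-N7 bond forms. C8-O4 rises to a double bond, giving formaldehyde. C1-N7 drops to a single bond, giving an amine in which C1 now bears the former H8 and N7 now bears the former H4.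

This reaction's class has a card (the numbers of one class's reactions, counted together), which rests on 54 reactions of our own computing; each is, as drawn, an uncatalysed transfer of two hydrogens from an alcohol to an imine; these reactions all pair an alkanol, a primary alcohol, or a secondary alcohol with a methyl group on the carbinol carbon, with an imine of formaldehyde, an N-methyl aldimine of another aldehyde or an imine of acetone; they have 7 to 11 non-hydrogen atoms in all. The level is ωB97M-V/def2-TZVP//B3LYP-D3(BJ)/def2-SVP in the gas phase, the energies are electronic, and a barrier counts from the separated molecules. The barriers on the card centre on a median of 29.4 kcal/mol and, for eight of ten, stay between 28.1 kcal/mol and 31.3 kcal/mol. Tried on its own members, each left out in turn, the median of the others misses the calculated barrier by 1.0 kcal/mol on the mean; 85% of these estimates lie within two kcal/mol. For this reaction, left out of the count, the card says 29.4 kcal/mol. This reaction's own calculation finds a barrier of 30.2 kcal/mol. That lies inside the span of the card's middle eight tenths. By 0.8 kcal/mol the estimate is too low: a miss about as large as the card's mean error, 1.0 kcal/mol. At the saddle point, H8-C1 measures 1.51 Å to 1.54 Å in eight of ten of the card's reactions, 1.53 Å by the card's estimate and 1.52 Å in the calculation; H4-N7 measures 1.10 Å to 1.16 Å in eight of ten of the card's reactions, 1.14 Å by the card's estimate and 1.14 Å in the calculation; H8-C8 measures 1.26 Å to 1.29 Å in eight of ten of the card's reactions, 1.28 Å by the card's estimate and 1.28 Å in the calculation; O4-H4 measures 1.32 Å to 1.47 Å in eight of ten of the card's reactions, 1.38 Å by the card's estimate and 1.36 Å in the calculation.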